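Let us look at what sits around the reacting atoms in `C/C(C1CCC1)=[C:5]1\[CH2:2][C:7](=O)[O:1]1>>CC(C1CCC1)=[C:5]=[CH2:2].O=[C:7]=[O:1]`. The lactone is a four-membered ring. C5 carries an exocyclic double bond to a carbon that bears a methyl group and a cyclobutyl group. C2 is a plain methylene between C5 and C7. C7 is the carbonyl carbon of the lactone, and O1 links it to C5. On our board C2-C7 breaks and O1-C5 breaks. C2-C5 rises to a double bond, and C7-O1 rises to a double bond. C5 ends up as the central carbon of the allene, and C7 ends up as the carbon of carbon dioxide.

The step drawn here, read from left to right, is a loss of carbon dioxide from a 4-alkylidene beta-lactone to an allene.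

The forecaster reasoned that two ring bonds must stretch at once with only partial compensation from the pi bonds. The forecaster thought that the pi system at C5 should assist the cleavage of O1-C5. It reasoned, mistakenly, that the central allene carbon could accept electron density from the departing oxygen, which in fact draws the bonding electrons away from that carbon. It expected a barrier below that of a plain lactone losing carbon dioxide. The forecaster argued that opening the small ring and making carbon dioxide should favour the products. The forecaster thought that the allene should cost energy on the other side of the ledger. It reasoned that two strong sigma bonds should be traded for two weaker pi bonds. It expected the products to end up below the reactant on balance.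

Before we write any energy on the board, we fix our terms: what follows is electronic energy at ωB97M-V/def2-TZVP on geometries from B3LYP-D3(BJ)/def2-SVP in the gas phase wherever nothing else is named, with each barrier counted from the reactant at its lowest located minimum.

How high is the saddle point? On the geometries optimised at B3LYP-D3(BJ)/def2-SVP, the saddle point's and those of the minima on both sides, the barrier in electronic energy above the reactant at its lowest located minimum in the gas phase comes to 45.0 kcal/mol at B3LYP-D3(BJ)/def2-SVP, 43.9 kcal/mol at B3LYP-D3(BJ)/6-31G(d), 52.4 kcal/mol at M06-2X/6-31G(d), 47.4 kcal/mol at PBE0-D3(BJ)/def2-TZVP and 48.7 kcal/mol at ωB97M-V/def2-TZVP.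

The blind forecast of 36.0 kcal/mol for the barrier in electronic energy above the reactant at its lowest located minimum at ωB97M-V/def2-TZVP//B3LYP-D3(BJ)/def2-SVP in the gas phase came out 12.7 kcal/mol too low.

Each of those levels can be set against the one that made the geometries, and we take them in turn. In electronic energy in the gas phase, the change from B3LYP-D3(BJ)/def2-SVP to B3LYP-D3(BJ)/6-31G(d)//B3LYP-D3(BJ)/def2-SVP lowers the barrier, counted from the reactant at its lowest located minimum, by 1.1 kcal/mol. Next, in electronic energy in the gas phase, the change from B3LYP-D3(BJ)/def2-SVP to PBE0-D3(BJ)/def2-TZVP//B3LYP-D3(BJ)/def2-SVP raises the barrier, counted from the reactant at its lowest located minimum, by 2.4 kcal/mol. Then, in electronic energy in the gas phase, the change from B3LYP-D3(BJ)/def2-SVP to M06-2X/6-31G(d)//B3LYP-D3(BJ)/def2-SVP raises the barrier, counted from the reactant at its lowest located minimum, by 7.4 kcal/mol.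

Four more shifts remain for the board. Going from the gas phase to a conductor-like polarizable continuum model of acetonitrile at B3LYP-D3(BJ)/def2-SVP, in electronic energy, lowers the barrier, counted from the reactant at its lowest located minimum, by 3.6 kcal/mol. Going from the gas phase to the SMD (solvation model based on density) continuum model of acetonitrile at B3LYP-D3(BJ)/def2-SVP, in electronic energy, lowers the barrier, counted from the reactant at its lowest located minimum, by 2.9 kcal/mol. Going from the gas phase to a conductor-like polarizable continuum model of toluene at B3LYP-D3(BJ)/def2-SVP, in electronic energy, lowers the barrier, counted from the reactant at its lowest located minimum, by 1.9 kcal/mol. Going from the gas phase to the SMD (solvation model based on density) continuum model of toluene at B3LYP-D3(BJ)/def2-SVP, in electronic energy, lowers the barrier, counted from the reactant at its lowest located minimum, by 1.3 kcal/mol.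

Where does the step lead? We find a reaction energy in electronic energy between the minima at the two ends of the path at ωB97M-V/def2-TZVP//B3LYP-D3(BJ)/def2-SVP in the gas phase that comes to -0.3 kcal/mol. We also have a reaction energy in electronic energy between the minima at the two ends of the path at B3LYP-D3(BJ)/def2-SVP in the gas phase that comes to -2.2 kcal/mol. The calculation adds a reaction energy in electronic energy between the separate, relaxed molecules of the two sides at ωB97M-V/def2-TZVP//B3LYP-D3(BJ)/def2-SVP in the gas phase that comes to 1.1 kcal/mol. The blind forecast of -10.0 kcal/mol for the reaction energy in electronic energy between the separate, relaxed molecules of the two sides at ωB97M-V/def2-TZVP//B3LYP-D3(BJ)/def2-SVP in the gas phase came out 11.1 kcal/mol too low.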